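Groups on the reacting atoms, read straight off the drawing of the step: `C[C@@:8]12C[C@@H](C(N)=O)[C@@H:2]([CH:1]=[N:4]1)[N:9]=[N:6]2>>C[C:8]1=[N:4][CH:1]=[CH:2][C@H](C(N)=O)C1.[N:9]#[N:6]`. C8 is a quaternary bridgehead: it carries a methyl group and is bonded to the ring methylene, N4 and N6. C2 is the other bridgehead and carries one hydrogen, with C1, N9 and a ring methine as its other neighbours. That methine carries the primary carboxamide group, which puts the carboxamide one carbon away from C2, and the methylene links the methine to C8. C1 carries one hydrogen and is double-bonded to N4. N4, N6 and N9 carry no hydrogen and no substituent of their own.

The step drawn here, read from left to right, is a retro-Diels-Alder loss of dinitrogen from the bicyclic adduct of an azine and an alkene.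

The reactant `C[C@@:8]12C[C@@H](C(N)=O)[C@@H:2]([CH:1]=[N:4]1)[N:9]=[N:6]2` is that bicyclic adduct. C8 and C2 are joined by three bridges of two atoms each: the azo unit N6-N9, the imine unit N4-C1, and the carbon bridge made of the methylene and the methine. The products are `CC1=NC=C[C@H](C(N)=O)C1`, a six-membered ring holding one nitrogen, and `N#N`, dinitrogen.

Now the bonds, as drawn. Two bonds break: C8-N6 and N9-C2. These are the two links that tie the azo unit to the bridgeheads, and with both gone N6 and N9 leave as dinitrogen. N6-N9 rises to a triple bond. The remaining changes lie in the imine bridge and its two ends. C8-N4 rises to a double bond. C2-C1 rises to a double bond. C1-N4 drops to a single bond. Reading the product ring around from C8: N4, C1, C2, then the methine and the methylene back to C8. The methyl group stays on C8, which is now an imine carbon. C2 keeps its hydrogen and is now an alkene carbon, still bonded to the methine that carries the carboxamide group. The carbon bridge keeps its bonds as drawn. The reactant has stereocentres drawn at C8, C2 and the methine, and the product has one, at the methine.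

Energies are electronic, at B3LYP-D3(BJ)/def2-SVP in the gas phase, counted from the minimum at the reactant end of the path; how far a bond has come means the share made of its change in Wiberg bond order between the path's two ends. This step's barrier is 6.8 kcal/mol and its reaction energy -34.7 kcal/mol. The saddle point in numbers: C8-N6 1.80 Å (bond order 0.58) and N9-C2 1.83 Å (bond order 0.58). There the two breaking bonds have come 38% of their way on the mean; in its class, 376 steps computed alike, the median is 39% and eight of ten lie between 36% and 42%: this step lies inside that span. Of these steps the half with a reaction energy of -35.3 kcal/mol or under has its saddle points at a median of 38%, the other half at 39%: within a point of each other: in this class the two halves do not part; this step is of the less downhill half. The 167 classes computed alike, cut in three by their median reaction energies: in the most downhill third (-107.9 kcal/mol to -35.0 kcal/mol) the classes' saddle points lie at a median of 26%, in the middle third at 39%, in the third at the uphill end (-7.8 kcal/mol to +38.4 kcal/mol) at 51%; this step's class, at -35.3 kcal/mol, is of the first third; for related steps textbooks know this direction, the more downhill the earlier the saddle point, as the Hammond postulate. A next step of this step's class has 3 points to allow for around the class's median: eight of ten or more of its steps keep within that.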